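Problem. An alpha-hydroxy ketone rearranges in one step, without any catalyst, to an isomeric hydroxy aldehyde: `C[CH:3](C)[CH:9]([OH:7])[C:1](CO)=[O:6]>>C[CH:3](C)[C:1](CO)([OH:6])[CH:9]=[O:7]`. How high is the barrier, and which of the two forming bonds, C3-C1 or O6-H7, is further along at the transition state? On the convention of the answer: what follows is electronic energy at B3LYP-D3/TZVP in the gas phase wherever nothing else is named, with each barrier counted from the reactant as the data set optimised it on its own. Bond orders and charges are ours, at B3LYP-D3(BJ)/def2-SVP on the geometries of the RGD1 data set; the energies are that set's own, at B3LYP-D3/TZVP; the set assigned the saddle point to this reaction with a trained classifier, and it reports no path followed from it at a DFT level.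

Solution. The drawn structures give the bookkeeping. In the reactant, C9 carries a hydroxyl group, O7 with H7, and the isopropyl carbon C3, and its neighbour C1 is a ketone carbon with a double bond to O6 and a hydroxymethyl group. In the product, C3 is attached to C1, the former H7 is attached to O6, and C9 is an aldehyde carbon. Four bonds are therefore made or unmade: C3-C1 forms, O6-H7 forms, C9-C3 breaks and O7-H7 breaks. In addition, C9-O7 rises to a double bond and C1-O6 drops to a single bond. The six reacting atoms C3, C9, O7, H7, O6 and C1 close a ring at the saddle point, and the product side is a single molecule.

The first question is the height of the barrier. The forecaster reasoned that the alkyl carbon would have to bridge two neighbouring carbons in a tight arrangement while the two oxygens drew close for the proton transfer. It expected the cost of this to be eased somewhat by the secondary character of the migrating carbon and by weak assistance from the hydroxymethyl group. The calculation gives a barrier of 47.1 kcal/mol in electronic energy at B3LYP-D3/TZVP in the gas phase (above the reactant as the data set optimised it on its own). On the barrier height: the blind forecast of 38.0 kcal/mol for the barrier in electronic energy at B3LYP-D3/TZVP in the gas phase (above the reactant as the data set optimised it on its own) came out 9.1 kcal/mol too low. The two sides differ by a reaction energy in electronic energy at B3LYP-D3/TZVP in the gas phase (between the molecules of the two sides, each as the data set optimised it on its own) that comes to 4.7 kcal/mol. For the way back the calculation gives a 42.4 kcal/mol reverse barrier in electronic energy at B3LYP-D3/TZVP in the gas phase (above the product as the data set optimised it on its own).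

The second question is where the proton stands between the two oxygens. The forecaster pictured H7 roughly in the middle at the saddle point, and it expected the proton to be slightly closer to the oxygen that gives it up. The saddle point found by the calculation has an O6-H7 distance of 1.06 Å at the transition state and an O7-H7 distance of 1.59 Å. On the new oxygen-hydrogen contact: the forecast of 1.22 Å for O6-H7 came out 0.16 Å too long. On the old one: the forecast of 1.18 Å for O7-H7 came out 0.41 Å too short.

The third question is how the carbon shift compares with the proton transfer in this one picture. For the quantities used: bond orders are Wiberg bond orders in the IAO basis and charges are IAO charges, at B3LYP-D3(BJ)/def2-SVP on the data set's geometries. For the proton the calculation gives these shares: O6-H7 stands at 76% of its change in bond order at the transition state, and O7-H7 stands at 77% of its change in bond order. For the carbon skeleton it gives these: C3-C1 stands at 27% of its change in bond order, and C9-C3 stands at 50% of its change in bond order. The migrating carbon stands between its two partners with a C3-C1 distance of 2.29 Å and a C9-C3 distance of 1.96 Å. The two forming bonds can be set side by side directly: the bond order of C3-C1 at the transition state, 0.26, is smaller than that of O6-H7, 0.63. The two carbon-oxygen bonds show a C9-O7 bond order of 1.36 at the transition state and a C1-O6 bond order of 1.31. As an overall measure, the calculation gives a synchronicity of 0.78 at the transition state, and this is a central transition state.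

In short: a barrier of 47.1 kcal/mol in electronic energy at B3LYP-D3/TZVP in the gas phase (above the reactant as the data set optimised it on its own); O6-H7 further along than C3-C1 at the transition state.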